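How far along its path does the saddle point lie when this open-chain compound closes to a ring, and does this step go with the others of its class?

Let us start from the drawing, `CCC(=O)[C:6](/[CH:5]=[CH:8]\[CH:7]=[CH2:1])=[O:2]>>CCC(=O)[C:6]1=[CH:5][CH:8]=[CH:7][CH2:1][O:2]1`, and from what sits on or next to the reacting atoms. C6 is a carbonyl carbon, and O2 is its oxygen. Its two other neighbours are C5 and the carbonyl carbon of a propanoyl group, so two carbonyl groups stand side by side in the reactant `[CH2:1]=[CH:7]/[CH:8]=[CH:5]\[C:6](=[O:2])C(=O)CC`. The propanoyl group, with its own oxygen and its ethyl end, carries no labels, yet it sits directly on C6. C5, C8 and C7 each bear one hydrogen and no other group. C1 is a methylene end with two hydrogens and a single carbon neighbour, C7. The double bond between C5 and C8 is drawn with C6 and C7 on the same side of it.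

Now walk along the chain: O2, C6, C5, C8, C7, C1. That makes six atoms, with three double bonds drawn between them, and the two ends of this run are O2 and C1.

As drawn, from left to right, this step is a 6 pi electrocyclic ring closure.

Here is what that means, bond by bond. C1-O2 forms, joining the carbonyl oxygen to the methylene end, and this is the one new bond of the step. No bond breaks outright. The others change their order around the run of atoms. C6-O2 drops to a single bond, and C5-C6 rises to a double bond. C8-C5 drops to a single bond, and C7-C8 rises to a double bond. C1-C7 drops to a single bond.

The product `CCC(=O)[C:6]1=[CH:5][CH:8]=[CH:7][CH2:1][O:2]1` therefore holds a six-membered ring of five carbons and one oxygen. Its methylene carbon C1 is now bonded to O2, and O2 is bonded to C6. C6 has become a ring carbon with a double bond to C5, and it still carries the propanoyl group, whose link to the ring is drawn single on both sides of the reaction.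

How far a bond has come means the share that it has made of its change in Wiberg bond order between the path's two ends; energies are electronic, at B3LYP-D3(BJ)/def2-SVP, in the gas phase, counted from the minimum at the reactant end of the path. The step has a barrier of 14.6 kcal/mol and a reaction energy of -7.1 kcal/mol. The saddle point has C1-O2 at 1.99 Å (bond order 0.38). At the saddle point the forming bond has come 37% of its way; its class, 174 steps computed alike, has a median of 40%, with eight of ten from 37% to 41%: this step lies at the lower edge of that span. Halved at the median of their reaction energies, -22.7 kcal/mol, these steps show a median of 41% at the saddle points of the more downhill half and of 39% in the other half: in this class the two halves do not part clearly; this step is of the less downhill half. From class to class: of the 87 classes computed alike, the third whose median reaction energies are the most downhill (-107.9 kcal/mol to -31.5 kcal/mol) has its classes' saddle points at a median of 27%, the middle third 39%, the third at the uphill end (-9.5 kcal/mol to +39.7 kcal/mol) 51%; this step's class, at -22.7 kcal/mol, is of the middle third; for related steps textbooks know this direction, the more downhill the earlier the saddle point, as the Hammond postulate.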